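The ring of atoms in which the bonds change closes between two molecules in the reaction `C=C[C:6]#[N+:1][O-:5].c1coc([CH:4]=[O:7])n1>>C=C[C:6]1=[N:1][O:5][C@@H:4](c2ncco2)[O:7]1`. As drawn, from left to right, this step is a 1,3-dipolar cycloaddition of a nitrile oxide to a carbonyl group. One reactant, `C=C[C:6]#[N+:1][O-:5]`, is a nitrile oxide with a vinyl group on its carbon C6. Its three-atom unit C6-N1-O5 has a triple bond between C6 and N1, a formal positive charge on N1 and a formal negative charge on O5. The other reactant, `[O:7]=[CH:4]c1ncco1`, is an aldehyde: the carbonyl carbon C4, double-bonded to O7, bears one hydrogen and an oxazole ring, attached through the ring carbon that stands between that ring's oxygen and nitrogen. The product, `C=C[C:6]1=[N:1][O:5][C@@H:4](c2ncco2)[O:7]1`, is one molecule with a five-membered ring made up of C6, N1, O5, C4 and O7. Two bonds form: C6-O7 joins the nitrile oxide's carbon to the carbonyl oxygen, and O5-C4 joins the nitrile oxide's oxygen to the carbonyl carbon. O7-C4 drops to a single bond. C6-N1 is drawn as a double bond in the ring. The formal charges on N1 and O5 are absent from the product. C4, a trigonal aldehyde carbon in the reactant, is a stereocentre in the product, drawn with one defined configuration. For both reaction energies the reactant side's energy is taken off the product side's: a difference between the separate, relaxed molecules of the two sides; the geometries, the harmonic frequencies and the energies all come from one level, B3LYP-D3(BJ)/def2-SVP in the gas phase; the class is one in which two molecules become one. The correction of this step is +3.8 kcal/mol: its reaction energy is -30.8 kcal/mol in electronic energy and -27.0 kcal/mol with zero-point energy. Joining two molecules into one turns part of their free motion into vibrations; each vibration holds zero-point energy even at absolute zero, and the product side carries more of that energy. Whatever the class, over 22,029 computed steps in which two molecules become one, the largest with 28 non-hydrogen atoms, around a median of +4.5 kcal/mol, four in five of the corrections lie from +3.4 kcal/mol to +5.6 kcal/mol; where no class is known, add 4.5 kcal/mol to the electronic reaction energy and keep a margin of 1.1 kcal/mol. That count is mostly of cycloadditions, though, and a whole class of any kind can lie outside its margin. Narrowed to this class (73 counted steps) the median correction is +3.8 kcal/mol and four in five fall between +3.1 kcal/mol and +4.8 kcal/mol; this step lies inside that range. To estimate the reaction energy with zero-point energy of a further step of this class, add 3.8 kcal/mol to its electronic reaction energy and allow 1.0 kcal/mol, that range's farthest reach from its median; it is the correction's spread that the margin measures: how accurate the reaction energy is at this level is another matter. For this step the coarser estimate is -26.3 kcal/mol, the computed value -27.0 kcal/mol: 0.7 kcal/mol away, inside the coarser rule's margin of 1.1 kcal/mol. With the class's median, -30.8 kcal/mol plus 3.8 kcal/mol, the estimate for this step, -27.0 kcal/mol, meets the computed value to the tenth; here the class's rule comes nearer. With the geometries unchanged, a better level, ωB97M-V/def2-TZVP, gives this step an electronic reaction energy of -39.7 kcal/mol.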